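`N#C[C@H:1]([CH2:4]C(F)(F)F)[O:6][CH:8]=[O:2]`

The swap is one group on C4: a trifluoromethyl group in one member, a methoxy group in the other. Nothing else differs. I write both reactions out: `N#C[C@H:1]([CH2:4]C(F)(F)F)[O:6][CH:8]=[O:2]>>N#C/[CH:1]=[CH:4]\C(F)(F)F.[O:6]=[CH:8][OH:2]` and `CO[CH2:4][C@H:1](C#N)[O:6][CH:8]=[O:2]>>CO/[CH:4]=[CH:1]\C#N.[O:6]=[CH:8][OH:2]`.

Now I read the atoms. C1 carries the cyano group and O6. O6 is joined to C8, and C8 is double-bonded to O2. C4 sits next to C1 and holds H4. O2 takes H4, so H4-O2 forms. H4-C4 breaks. C1-O6 breaks. C4-C1 rises to a double bond, O6-C8 rises to a double bond, and C8-O2 drops to a single bond. The pieces that leave are an alkene and `O=CO`. At the transition state the reacting atoms form a ring of six atoms. So the varied group stands right on an atom that loses a bond.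

Two questions now. What does the swap do to the barrier? And what does it do to each bond at the transition state?

I need energies. Unless the sentence names something else, read every energy as electronic energy at ωB97M-V/def2-TZVP on geometries from B3LYP-D3(BJ)/def2-SVP in the gas phase and every barrier as measured from the reactant at its lowest located minimum. In the calculation, from the trifluoromethyl member to the methoxy member the barrier in electronic energy above the reactant at its lowest located minimum at ωB97M-V/def2-TZVP//B3LYP-D3(BJ)/def2-SVP in the gas phase goes up by 3.8 kcal/mol, from 52.8 kcal/mol to 56.6 kcal/mol.

Now the two transition states, bond by bond. The bond orders are of Wiberg's kind, in the IAO basis, at B3LYP-D3(BJ)/def2-SVP. C4 carries the varied group. I start with H4-C4. The share of its change in bond order that H4-C4 has made at the transition state of the trifluoromethyl member, 57%, is larger than that at the transition state of the methoxy member, 45%. H4 lands on O2. The next bond to ask about is H4-O2. The share of its change in bond order that H4-O2 has made at the transition state of the trifluoromethyl member, 53%, is larger than that at the transition state of the methoxy member, 39%. That leaves the bond at the other end of the ring, C1-O6. The share of its change in bond order that C1-O6 has made at the transition state of the methoxy member, 63%, is larger than that at the transition state of the trifluoromethyl member, 53%.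

I stay with the trifluoromethyl member for a moment and set its two bonds to H4 side by side: at the transition state of the trifluoromethyl member, H4-C4 and H4-O2 are about equally far along. Now all three bonds as one figure. The three forming and breaking bonds have made 54% of their change in bond order on average at the transition state of the trifluoromethyl member, and the three forming and breaking bonds have made 49% of their change in bond order on average at the transition state of the methoxy member.

How evenly do the bonds change? The synchronicity at the transition state of the trifluoromethyl member, 0.98, is larger than that at the transition state of the methoxy member, 0.86. Where on the path do the saddle points stand? The transition state is central in both members. And where does each step end? The reaction energy in electronic energy between the separate, relaxed molecules of the two sides at ωB97M-V/def2-TZVP//B3LYP-D3(BJ)/def2-SVP in the gas phase for the trifluoromethyl member, 17.1 kcal/mol, is higher than that for the methoxy member, 6.7 kcal/mol.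

I check the barriers once more. The barrier in electronic energy above the reactant at its lowest located minimum at B3LYP-D3(BJ)/def2-SVP in the gas phase for the trifluoromethyl member, 47.6 kcal/mol, is lower than that for the methoxy member, 49.8 kcal/mol.

Does the barrier go along with how far H4-C4 has come?

In this pair the lower barrier in electronic energy above the reactant at its lowest located minimum at ωB97M-V/def2-TZVP//B3LYP-D3(BJ)/def2-SVP in the gas phase goes with the larger share of its change in bond order that H4-C4 has made at the transition state.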